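Look at the groups on the reacting atoms in `C/[N:8]=[C:3](C)\[C:2](O)=[CH:5]/N>>C[N:8]1[C:3](C)=[C:2](O)[CH:5]1N`: a methyl group on N8, a methyl group on C3, a hydroxyl group on C2, and an amino group with one hydrogen on C5. A carbon-nitrogen bond forms, a carbon-carbon single bond becomes a double bond, a carbon-carbon double bond becomes a single bond and a carbon-nitrogen double bond becomes a single bond: this pattern the step shares with the other members of its class, steps that start from one molecule, all from a public data set, all recomputed at one level. The sorting looks at the changing bonds and at which of them share an atom, at nothing beyond in the molecule; the members hold up to 9 non-hydrogen atoms.

What is the reactant, then? It is one open chain, and the four reacting atoms run along it in the order N8, C3, C2, C5. Which double bonds does it hold? You find two, C3-N8 and C2-C5, joined by the single bond C2-C3. Where does the new bond go? It links the two ends of that run of atoms: C5-N8 forms. C2-C5 drops to a single bond, C3-N8 drops to a single bond, and C2-C3 rises to a double bond. At the saddle point the four reacting atoms form a ring. And what is new in the product? You now have a four-membered ring as drawn, with one double bond in it, between C2 and C3. N8 bears three single bonds, and C5 is a saturated ring carbon that bears the amino group and its hydrogen.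

B3LYP-D3(BJ)/def2-SVP, gas phase, for energies, geometries and harmonic frequencies alike; in this class one molecule passes through the saddle point, and both barriers count from the minimum at the reactant end of the path. The energy that vibrations keep at absolute zero, the zero-point energy, differs between starting point and saddle point: that difference is added to the electronic barrier. This step's barrier is 54.2 kcal/mol in electronic energy and 53.0 kcal/mol with zero-point energy: a correction of -1.2 kcal/mol. The class is counted over 212 steps: their median correction is -1.3 kcal/mol, and four in five of them fall between -2.0 kcal/mol and -0.8 kcal/mol; the step told here lies inside that range. An estimate for a further step of the class: its electronic barrier with 1.3 kcal/mol taken off, give or take 0.7 kcal/mol; at least four counted steps in five bear that out. Here: 54.2 kcal/mol less 1.3 kcal/mol leaves 52.9 kcal/mol, against 53.0 kcal/mol computed: 0.1 kcal/mol apart, inside the margin.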